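Student: How can I put a number on the barrier of this hydrogen shift before I have a calculation of my own for it?

Tutor: Start with the bonds. In `N#C[CH2:4][NH2:9]>>N#C[CH-:4][NH3+:9]` the hydrogen H4 sits on the carbon C4, which also carries the cyano group and the nitrogen N9. C4-H4 breaks and N9-H4 forms. Which other reactions change the same two bonds? Hold that question for a moment and finish reading the drawings.

The reactant `N#C[CH2:4][NH2:9]` is neutral at C4 and at N9. In the product `N#C[CH-:4][NH3+:9]` the carbon C4 is drawn with a negative formal charge and the nitrogen N9 beside it with a positive one. C4 and N9 are direct neighbours, so H4 moves from one atom to the atom next door, and the reacting atoms C4, H4 and N9 form a ring of three atoms at the transition state. The cyano group is drawn the same on both sides of the arrow.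

How high is the climb for this shift? A word on conventions comes before the energies: what follows is electronic energy at ωB97M-V/def2-TZVP on geometries from B3LYP-D3(BJ)/def2-SVP in the gas phase wherever nothing else is named, with each barrier counted from the minimum at the reactant end of the path. For this reaction the calculation finds a barrier of 71.4 kcal/mol in electronic energy above the minimum at the reactant end of the path at ωB97M-V/def2-TZVP//B3LYP-D3(BJ)/def2-SVP in the gas phase. Where does the product with its two formal charges lie? The optimised end points give a reaction energy of 45.7 kcal/mol in electronic energy between the minima at the two ends of the path at ωB97M-V/def2-TZVP//B3LYP-D3(BJ)/def2-SVP in the gas phase. As for the place of the top along the path, the saddle point is late.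

Now back to the question about the other reactions, and to what one can say from them alone.

The class is defined by the bonds that form and break (N9-H4 forms, and C4-H4 breaks), by one reactant molecule and by the data set of Grambow, Pattanaik and Green, computed anew at B3LYP-D3(BJ)/def2-SVP; nothing else is shared by rule. The numbers of the class are counted over 52 of the reactions of this class from the data set of Grambow, Pattanaik and Green that we have computed anew, drawn by lot, each with a path of our own that joins its two ends.

The anchor taken from these reactions is a median barrier of the class of 75.6 kcal/mol in electronic energy above the minimum at the reactant end of the path. Toward the upper end of the spread stands a 90th-percentile barrier of the class of 88.3 kcal/mol. What does the card say when our own reaction is taken out of the count? In that test, the class card's estimate of 75.8 kcal/mol for the barrier in electronic energy above the minimum at the reactant end of the path at ωB97M-V/def2-TZVP//B3LYP-D3(BJ)/def2-SVP in the gas phase, made without this reaction, came out 4.4 kcal/mol too high. How good is such a number across the set? The same procedure carries a mean absolute error of 8.9 kcal/mol for the card's own estimate of the barrier in electronic energy (the median of the other members), each member left out in turn.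

The lengths of the two changing bonds can be treated in the same way. For the forming bond the spread runs from a 10th-percentile N9-H4 length of 1.12 Å at the transition states of the class to a 90th-percentile N9-H4 length of 1.25 Å. For the breaking bond the card holds a median C4-H4 length of 1.39 Å and a 90th-percentile C4-H4 length of 1.57 Å. Applied to our case, the class card's estimate of 1.18 Å for N9-H4 at the transition state, made without this reaction, came out 0.02 Å too long, and the class card's estimate of 1.39 Å for C4-H4 at the transition state, made without this reaction, came out 0.01 Å too short. The optimised saddle point itself has 1.16 Å for N9-H4 and 1.40 Å for C4-H4 at the transition state. Which of the two bonds has come further there? To judge that we need a measure of progress: the bond orders are of Wiberg's kind, in the IAO basis, at B3LYP-D3(BJ)/def2-SVP. By that measure, at the transition state, C4-H4 and N9-H4 are about equally far along.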